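`[H]/[N:4]=[CH:3]/C[CH2:10]C.C[C-:5]=[NH2+:7]`

The forecaster pictured a single cascade at first sight of these two structures. It reasoned that the carbanion carbon C5 would act as a base and pull H10 off C10 as a proton. The carbanion left at C10 would then close onto the imine carbon C3 and build the three-membered ring. With the carbon-nitrogen double bond consumed, N4 would take H7 from N7 so that the charges would cancel.

The forecaster judged the first of these events to be the hard part. It reasoned that an unactivated alkyl carbon-hydrogen bond would be a very poor proton source even toward a carbanion. It argued that the geometry of ring closure onto C3 would add a further cost. The forecaster inferred its barrier from these two difficulties.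

The forecaster thought the transfer of H7 between the two nitrogens would be the easiest event and the one least needed to drive the step. It expected that transfer to be only partly advanced at the transition state. H7 should still sit closer to N7 there, with that bond stretched and the forming N4-H7 bond long. The forecaster reasoned that carbon-hydrogen cleavage would be well advanced while ring closure and the handoff would be partial. It concluded that the transition state as a whole would sit near the middle of the path, neither like the reactants nor like the products.

Let us write the molecules down. Partner A is `C[C-:5]=[NH2+:7]`, which bears H7, C5 and N7, and partner B is `[H]/[N:4]=[CH:3]/C[CH2:10]C`, which bears C3, N4, H10 and C10. As drawn, partner A has a negative charge on C5 and a positive charge on N7, and partner B is neutral. On the board three bonds form, C5-H10, C3-C10 and N4-H7, and two break, C10-H10 and H7-N7, while C3-N4 drops to a single bond.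

Before we move any atom, we can ask how the frontier orbitals of the two molecules stand. Partner A offers the HOMO of partner A at -5.2 eV at B3LYP-D3(BJ)/def2-SVP and the LUMO of partner A at 0.1 eV at B3LYP-D3(BJ)/def2-SVP. Partner B offers the HOMO of partner B at -7.1 eV at B3LYP-D3(BJ)/def2-SVP and the LUMO of partner B at 0.0 eV at B3LYP-D3(BJ)/def2-SVP. Set against each other, the gap from the HOMO of partner A to the LUMO of partner B at B3LYP-D3(BJ)/def2-SVP, 5.2 eV, is smaller than the gap from the HOMO of partner B to the LUMO of partner A at B3LYP-D3(BJ)/def2-SVP, 7.1 eV.

Now we want a height for this climb, and a convention comes with it: barriers are counted from the complex of the two partners; unless something else is named they are given in electronic energy, in the gas phase, at ωB97M-V/def2-TZVP//B3LYP-D3(BJ)/def2-SVP. The barrier in electronic energy above the complex of the two partners in the gas phase, always with the saddle point and the minima on both sides as optimised at B3LYP-D3(BJ)/def2-SVP, comes to 38.0 kcal/mol at B3LYP-D3(BJ)/def2-SVP, 45.5 kcal/mol at M06-2X/def2-TZVP and 48.0 kcal/mol at ωB97M-V/def2-TZVP. The blind forecast of 38.0 kcal/mol for the barrier in electronic energy above the complex of the two partners at ωB97M-V/def2-TZVP//B3LYP-D3(BJ)/def2-SVP in the gas phase came out 10.0 kcal/mol too low. The step as a whole comes with a reaction energy in electronic energy between the minima at the two ends of the path at ωB97M-V/def2-TZVP//B3LYP-D3(BJ)/def2-SVP in the gas phase that comes to -15.5 kcal/mol.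

Next we draw the transition state, beginning with H7 on its way between the nitrogens. For the bond to N7 the path opens with H7-N7 at 1.04 Å at the reactant end of the path, and next comes H7-N7 at 1.48 Å at the transition state. The forecast of 1.15 Å for H7-N7 came out 0.33 Å too short. On the side of N4 we write down N4-H7 at 1.16 Å. The forecast of 1.45 Å for N4-H7 came out 0.29 Å too long. For the other hydrogen, H10, the board gets C10-H10 at 1.45 Å and C5-H10 at 1.41 Å. The ring bond we write as C3-C10 at 2.37 Å.

To say how far each bond has come we need a measure: by bond order is meant the Wiberg bond order in the IAO basis, by charge the IAO charge, at B3LYP-D3(BJ)/def2-SVP. H7-N7 has covered 65% of the way to its product bond order at the transition state, and N4-H7 has covered 64% of the way to its product bond order. Along the path H7-N7 and N4-H7 change together. C10-H10 has covered 54% of the way to its product bond order at the transition state, and C5-H10 has covered 53% of the way to its product bond order. By this measure, the forecaster's guess that carbon-hydrogen cleavage would be further advanced than the handoff of H7 does not hold. Along the path C10-H10 and C5-H10 change together. The ring bond has its own entry: C3-C10 has covered 18% of the way to its product bond order at the transition state. For the imine carbon and its nitrogen we read a bond order of 1.60 for C3-N4. As for charge passing between the two molecules, partner A has given up 0.03 e of charge at the transition state, and partner B has taken up 0.03 e of charge at the transition state.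

Along the path C10-H10 changes before C3-C10, and along the path H7-N7 changes before C3-C10. For the shape of the whole path, the path runs in two stages through a single transition state, with no minimum between them. For the step as a whole we write a synchronicity of 0.84 at the transition state, and on average the several forming and breaking bonds stand at 51% of their change in bond order at the transition state. The blind forecast that the transition state would be central holds: this is a central transition state.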